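`c1ccc([C:4]2=[N:5][C@@H:8](c3cccnc3)[CH2:1]2)cc1`

The bond we have to break is C1-C8, in `c1ccc([C:4]2=[N:5][C@@H:8](c3cccnc3)[CH2:1]2)cc1>>c1ccc([C:4](/[N:5]=[CH:8]/c2cccnc2)=[CH2:1])cc1`. Nothing new has to form between atoms that stand apart in the reactant; the remaining work is a shift of the double bonds. C1-C4 rises to a double bond, N5-C8 rises to a double bond, and C4-N5 drops to a single bond. As drawn, from left to right, this step is a four-electron ring opening of a 1-azetine.

We draw the reactant as a four-membered ring holding one nitrogen. Now let us look around the reacting atoms: C4 carries a phenyl ring, C8 carries a pyridyl ring and one hydrogen, and C1 is a methylene end with two hydrogens.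

Let us agree on terms for the discussion of progress: by bond order is meant the Wiberg bond order in the IAO basis, by charge the IAO charge, at B3LYP-D3(BJ)/def2-SVP. Now for the open questions on our board. How far has C1-C8 stretched at the saddle point? Where do the three other bonds stand by then? Does charge gather on either end of the breaking bond?

We begin with the stretch. The path opens with C1-C8 measuring 1.57 Å at the reactant end of the path, and the saddle point has C1-C8 measuring 2.11 Å at the transition state. The breaking bond there retains a C1-C8 bond order of 0.56, and C1-C8 stands at 45% of its change in bond order. Around it, the optimised structure shows a C1-C4 bond order of 1.27, an N5-C8 bond order of 1.27 and a C4-N5 bond order of 1.52. The saddle point is central, and along the path the bonds change in one stage.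

Now we turn to the two ends of the breaking bond. At one end we find a charge of -0.29 e on C1 at the reactant end of the path, then a charge of -0.35 e on C1 at the transition state. At the other end we find a charge of 0.01 e on C8 at the reactant end of the path, then a charge of 0.04 e on C8 at the transition state.

How high is the pass? For the energies, what follows is free energy (harmonic, 1 atm) at ωB97M-V/def2-TZVP on geometries from B3LYP-D3(BJ)/def2-SVP in the gas phase wherever nothing else is named, with each barrier counted from the reactant at its lowest located minimum. The calculation arrives at a barrier in free energy (harmonic, 1 atm) above the reactant at its lowest located minimum at ωB97M-V/def2-TZVP//B3LYP-D3(BJ)/def2-SVP in the gas phase that comes to 30.2 kcal/mol. What does a continuum of acetonitrile do to that climb? Going from the gas phase to the SMD (solvation model based on density) continuum model of acetonitrile at B3LYP-D3(BJ)/def2-SVP, in electronic energy, raises the barrier, counted from the reactant at its lowest located minimum, by 1.4 kcal/mol. And where does the step end? The step ends with a reaction energy of -3.4 kcal/mol in free energy (harmonic, 1 atm) between the separate, relaxed molecules of the two sides at ωB97M-V/def2-TZVP//B3LYP-D3(BJ)/def2-SVP in the gas phase.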